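Start with what the forecaster could see, and what it could not. You sit in the same seat today: it had the two structures, the bonds that change, the level and the medium, and it had no number from the calculation. Here is the reaction as drawn: `CO[c:2]1o[cH:9][cH:3][cH:7]1.Fc1cc(F)cc([CH:4]=[O:5])c1>>CO[C@@:2]12O[C@@H:9]([CH:3]=[CH:7]1)[C@H:4](c1cc(F)cc(F)c1)[O:5]2`. The step drawn here, read from left to right, is a hetero-Diels-Alder reaction of a diene with a heterodienophile. Partner A is `CO[c:2]1[cH:7][cH:3][cH:9]o1`, which bears C2, C3, C7 and C9, and partner B is `[O:5]=[CH:4]c1cc(F)cc(F)c1`, which bears C4 and O5.

What can you read off the drawing? Partner A is a five-membered ring with one oxygen, and a methoxy group sits on C2. Partner B carries the carbon-oxygen double bond C4-O5 on a phenyl ring with two fluorines. C9-C4 forms and C2-O5 forms, so the two ends of the ring take up the two atoms of partner B. C4-O5 drops to a single bond. In the ring, C9-C3 and C7-C2 drop to single bonds and C3-C7 rises to a double bond.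

So what does a mind do with that, and no computer? The forecaster reasoned that the methoxy group would push electron density through the ring toward C9. It expected the two fluorines to pull density away from C4 and to make that carbon a good electrophile. From this pairing the forecaster inferred that C9-C4 would be fairly short at the transition state and that C2-O5 would be still long. The forecaster argued that the ring would pay a price for giving up its electron system. It assumed that a carbon-oxygen double bond with no acid present would be a poor partner, and it judged that the donor and acceptor match would repay only part of that cost. It reasoned that one bond would be well advanced and the other quite distant, and it pictured a central transition state about midway along the path.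

Now to the calculation. How high is the barrier? You need the convention before the number: unless something else is named, an energy here is an electronic energy at ωB97M-V/def2-TZVP on geometries from B3LYP-D3(BJ)/def2-SVP in the gas phase and a barrier is counted from the separated molecules. The path computed for this step runs through the exo saddle point, though the endo one is lower in energy. The calculation gives a barrier of 14.8 kcal/mol at ωB97M-V/def2-TZVP//B3LYP-D3(BJ)/def2-SVP in the gas phase, in electronic energy, above the separated molecules. The blind forecast of 22.0 kcal/mol for the barrier in electronic energy above the separated molecules at ωB97M-V/def2-TZVP//B3LYP-D3(BJ)/def2-SVP in the gas phase came out 7.2 kcal/mol too high. For the whole step, the computed balance is a reaction energy of -4.7 kcal/mol at ωB97M-V/def2-TZVP//B3LYP-D3(BJ)/def2-SVP in the gas phase, in electronic energy, between the separate, relaxed molecules of the two sides.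

What does the saddle point look like? The optimised structure has a single imaginary frequency of 413i cm-1, and the path runs in one stage. Take the new carbon-carbon bond, where you find C9-C4 at 1.59 Å at the product end of the path and C9-C4 at 1.84 Å at the transition state. The forecast of 2.00 Å for C9-C4 came out 0.16 Å too long. And the new carbon-oxygen bond? Here the calculation pairs C2-O5 at 1.46 Å at the product end of the path with C2-O5 at 2.07 Å at the transition state. The forecast of 2.45 Å for C2-O5 came out 0.38 Å too long.

How far have the bonds come at that point? You need one more convention: bond orders are Wiberg bond orders in the IAO basis and charges are IAO charges, at B3LYP-D3(BJ)/def2-SVP. Among the bonds of the two partners you find C3-C7 with a bond order of 1.66 at the transition state and C4-O5 with a bond order of 1.32. For the forming pair, the bond order of C2-O5 at the transition state, 0.29, is smaller than that of C9-C4, 0.61. C9-C4 has made 66% of its change in bond order at the transition state, and C2-O5 has made 34% of its change in bond order. On average the two forming bonds stand at 50% of their change in bond order. The blind forecast that the transition state would be central holds: the saddle point is central.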